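One group is all that separates these two reactions. The ethyl member starts from `CC[c:4]1[cH:3][cH:7][cH:9]o1`, with an ethyl group on C4 of the five-membered ring; the bromo member starts from `Brc1ccco1`, with a bromine atom on that same carbon. Everything else stays put, including the partner, `O=CCF`. Here is the ethyl reaction with its reacting atoms labelled: `CC[c:4]1o[cH:9][cH:7][cH:3]1.FC[CH:1]=[O:2]>>CC[C@@:4]12O[C@@H:9]([CH:7]=[CH:3]1)[O:2][C@H:1]2CF`.

Read it with me. What happens to C4? It gains a bond: C4-C1 forms, joining this ring carbon to the carbonyl carbon of the partner. What happens at the other end? C9-O2 forms, joining the other carbon beside the ring oxygen to the carbonyl oxygen. Meanwhile C1-O2 drops to a single bond, C4-C3 and C7-C9 each drop to a single bond, and C3-C7 rises to a double bond. The varied group therefore sits directly on an atom that gains a bond, and it stays on that atom in the product.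

That leaves you three questions. What does swapping ethyl for bromine do to the barrier? What does it do to C4-C1, the bond at the substituted carbon? And does anything reach C9-O2, two ring bonds away from C4 through the ring oxygen?

Take the barrier. Unless something else is named, barriers are counted from the separated molecules and given in electronic energy, in the gas phase, at ωB97M-V/def2-TZVP//B3LYP-D3(BJ)/def2-SVP. From the ethyl member to the bromo member the barrier in electronic energy above the separated molecules at ωB97M-V/def2-TZVP//B3LYP-D3(BJ)/def2-SVP in the gas phase goes up by 1.3 kcal/mol, from 20.2 kcal/mol to 21.5 kcal/mol.

Now look at each transition state, with the two members side by side. In both, the reacting atoms form a ring of six atoms, and both are endo. For the new bonds you need lengths and bond orders: the bond orders are of Wiberg's kind, in the IAO basis, at B3LYP-D3(BJ)/def2-SVP. Begin with C4-C1, the bond at the carbon that carries the change. How long is it in each member, and how much of its change in bond order has it made? Then put the same two questions to C9-O2. The two members are about the same in the C4-C1 distance, the C9-O2 distance, the share of its change in bond order that C4-C1 has made and the share of its change in bond order that C9-O2 has made, all at the transition state.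

Where does the saddle point stand along the path? The transition state is central in both members. And where does the step end? The reaction energy in electronic energy between the separate, relaxed molecules of the two sides at ωB97M-V/def2-TZVP//B3LYP-D3(BJ)/def2-SVP in the gas phase for the ethyl member, -1.9 kcal/mol, and that for the bromo member, -2.1 kcal/mol, are about the same.

A second pair of barriers remains for you to set beside the first: the barrier in electronic energy above the separated molecules at B3LYP-D3(BJ)/def2-SVP in the gas phase for the ethyl member, 17.6 kcal/mol, is lower than that for the bromo member, 19.5 kcal/mol.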